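`C/[CH:7]=[CH:8]/[CH2:3][O:4]/[CH:2]=[CH:9]/C#N`

Two bonds define this rearrangement: C9-C7 forms and O4-C3 breaks. The starting material `C/[CH:7]=[CH:8]/[CH2:3][O:4]/[CH:2]=[CH:9]/C#N` is an ether in which O4 links the methylene carbon C3 of a butenyl chain to the vinylic carbon C2 of a chain that ends in a cyano group. The product `C[C@@H:7]([CH:8]=[CH2:3])[C@@H:9](C#N)[CH:2]=[O:4]` is an aldehyde that carries the cyano group on C9 and a methyl group on C7. The remaining changes can be read from the drawn structures. C2-O4 rises to a double bond. C3-C8 rises to a double bond. C9-C2 drops to a single bond, and C8-C7 drops to a single bond. C7 and C9 both become stereocentres in the product. At the transition state the reacting atoms form a ring of six atoms, in a chair shape.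

The drawn structures leave several matters open. Where on the path does the transition state lie? Do the making of one bond and the breaking of the other go together, or one after the other? How high is the barrier? The discussion below takes these up while going along the computed path from the ether to the aldehyde.

Two conventions are needed beforehand. Throughout, bond orders are Wiberg bond orders in the IAO basis and charges are IAO charges. Likewise, energies are given in electronic energy at B3LYP-D3(BJ)/def2-SVP in the gas phase, unless something else is named, and a barrier is counted from the minimum at the reactant end of the path.

The place to begin is the reactant end, where the distance between the two carbon termini and the state of the ether linkage are the quantities of interest. There, 3% into the stretch of the path in which the bonds change, the electronic energy at B3LYP-D3(BJ)/def2-SVP in the gas phase stands at 13.6 kcal/mol above the minimum at the reactant end of the path; C9-C7 is 2.74 Å long (bond order 0.03), O4-C3 is 1.51 Å long (0.84).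

The next thing to locate is the top of the energy profile. In the calculation, the transition state comes at 42% of the stretch of the path in which the bonds change. The climb to it comes out as a barrier of 25.3 kcal/mol in electronic energy above the minimum at the reactant end of the path at B3LYP-D3(BJ)/def2-SVP in the gas phase. A single-point evaluation on the same geometries yields a barrier of 31.0 kcal/mol in electronic energy above the minimum at the reactant end of the path at ωB97M-V/def2-TZVP//B3LYP-D3(BJ)/def2-SVP in the gas phase. The two values are set side by side and are left uninterpreted; the energies quoted along the path belong to the level of the geometry.

Beyond the top, attention turns to the product side. What remains of the link between oxygen and the methylene carbon there, and how close have the two carbon termini come? On that side, 77% into the stretch of the path in which the bonds change, the electronic energy at B3LYP-D3(BJ)/def2-SVP in the gas phase stands at 15.4 kcal/mol above the minimum at the reactant end of the path; C9-C7 is 2.00 Å long (bond order 0.65), O4-C3 is 2.40 Å long (0.07).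

There remains the question of sequence, which a single point on the path does not decide by itself and which is judged over the whole course of the bond changes. On this matter the computed bond orders are explicit: along the path C9-C7 lags behind O4-C3.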